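Start with what the drawn structures show. The diene `CC(=O)[C:4]([CH:6]=[CH2:5])=[CH2:3]` carries an acetyl group on C4, one of its two inner carbons; C6, the other inner carbon, bears only hydrogen, and both ends, C3 and C5, are plain methylene groups. Its partner `C[N:2]=[O:8]` is a nitrogen-oxygen double bond with a methyl group on N2 and nothing on O8. The product `CC(=O)[C:4]1=[CH:6][CH2:5][N:2](C)[O:8][CH2:3]1` is a six-membered ring. To get there, C5-N2 forms and C3-O8 forms. C5-C6 drops to a single bond, C4-C3 drops to a single bond, and N2-O8 drops to a single bond, while C6-C4 rises to a double bond. So the oxygen ends up on the methylene group next to the carbon that holds the acetyl group, and the nitrogen on the other end of the diene.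

At the saddle point the reacting atoms form a ring of six atoms, and the calculation has it as endo. The saddle point and the minima on both sides were optimised at B3LYP-D3(BJ)/def2-SVP; every other level is a single energy evaluation on those structures.

How high is the barrier, and what does the reaction give back? How does the answer depend on the level that is named with it?

A word on conventions: what follows is electronic energy at B3LYP-D3(BJ)/def2-SVP in the gas phase wherever nothing else is named, with each barrier counted from the separated molecules. The optimisation's own level yields a barrier of 0.7 kcal/mol in electronic energy above the separated molecules at B3LYP-D3(BJ)/def2-SVP in the gas phase. For the whole step it gives a reaction energy in electronic energy between the separate, relaxed molecules of the two sides at B3LYP-D3(BJ)/def2-SVP in the gas phase that comes to -41.6 kcal/mol.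

Now the same basis set with the plain functional name. On the same geometries this level has a barrier of 6.9 kcal/mol in electronic energy above the separated molecules at B3LYP/def2-SVP//B3LYP-D3(BJ)/def2-SVP in the gas phase, and in electronic energy in the gas phase, the change from B3LYP-D3(BJ)/def2-SVP to B3LYP/def2-SVP//B3LYP-D3(BJ)/def2-SVP raises the barrier, counted from the separated molecules, by 6.2 kcal/mol. The next level in line returns a barrier of 6.9 kcal/mol in electronic energy above the separated molecules at B3LYP/6-31G(d)//B3LYP-D3(BJ)/def2-SVP in the gas phase.

Next come the two levels with the other basis set. One of them comes out with a barrier of 4.4 kcal/mol in electronic energy above the separated molecules at B3LYP-D3(BJ)/def2-TZVP//B3LYP-D3(BJ)/def2-SVP in the gas phase, and in electronic energy in the gas phase, the change from B3LYP-D3(BJ)/def2-SVP to B3LYP-D3(BJ)/def2-TZVP//B3LYP-D3(BJ)/def2-SVP raises the barrier, counted from the separated molecules, by 3.7 kcal/mol. For the remaining level, in electronic energy in the gas phase, the change from B3LYP-D3(BJ)/def2-SVP to ωB97X-D/def2-TZVP//B3LYP-D3(BJ)/def2-SVP raises the barrier, counted from the separated molecules, by 8.1 kcal/mol. What stays of the reaction energy there? On those geometries this level reports a reaction energy in electronic energy between the separate, relaxed molecules of the two sides at ωB97X-D/def2-TZVP//B3LYP-D3(BJ)/def2-SVP in the gas phase that comes to -39.8 kcal/mol.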